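Exam question: follow the reaction `O=C1CC[N+:9](=[CH2:3])[N-:7]1.FC(F)(F)C[C:4]#[CH:8]>>O=C1CC[N:9]2[CH2:3][C:4](CC(F)(F)F)=[CH:8][N:7]12` along its path from the two partners to the ring product, and state where the transition state lies and how high the barrier is. As drawn, from left to right, this step is a 1,3-dipolar cycloaddition of an azomethine imine to an alkyne.

At the reactant end of the path there are two molecules. The first, `O=C1CC[N+:9](=[CH2:3])[N-:7]1`, is a five-membered ring with a carbonyl group and two adjacent nitrogen atoms. N7 is bonded to the carbonyl carbon and carries the formal negative charge. N9 carries the formal positive charge and holds a double bond to C3, a methylene end outside the ring. The second molecule, `FC(F)(F)C[C:4]#[CH:8]`, is a terminal alkyne: C8 bears the hydrogen, and C4 bears a methylene group that links it to the trifluoromethyl group.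

Comparing the two sides of the drawing fixes what has to change. Two bonds form: C3-C4 joins the methylene end to the substituted alkyne carbon, and N7-C8 joins the negatively charged nitrogen to the terminal alkyne carbon. C3-N9 drops to a single bond, and C4-C8 drops to a double bond. The product side carries no formal charges. The product `O=C1CCN2CC(CC(F)(F)F)=CN12` contains two five-membered rings that share a nitrogen-nitrogen bond; the carbonyl group stays in the original ring, and the trifluoromethyl group stays on its methylene link.

To put numbers on this path, two conventions are needed. Unless something else is named, an energy here is an electronic energy at B3LYP-D3(BJ)/def2-SVP in the gas phase and a barrier is counted from the complex of the two partners. For the bonds, the charges are IAO charges and the bond orders are of Wiberg's kind, in the IAO basis.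

Take C3 and C4 on one side and N7 and C8 on the other as the pairs to read along the path. In the calculation, at 2% of the stretch of the path in which the bonds change, the electronic energy at B3LYP-D3(BJ)/def2-SVP in the gas phase is 7.1 kcal/mol above the complex of the two partners, with C3-C4 at 2.74 Å (bond order 0.06), N7-C8 at 2.53 Å (0.07).

Where does the transition state lie? The transition state is reached at 38% of the stretch of the path in which the bonds change.

How high is the barrier? The computed path has a barrier that comes to 14.6 kcal/mol above the complex of the two partners, in electronic energy at B3LYP-D3(BJ)/def2-SVP in the gas phase. Beside it stands a barrier that comes to 17.2 kcal/mol above the complex of the two partners, in electronic energy at ωB97M-V/def2-TZVP//B3LYP-D3(BJ)/def2-SVP in the gas phase.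

How far have the forming bonds come at the transition state? The two forming bonds have made 29% of their change in bond order at the transition state, on average: by that measure (under 40% early, over 60% late) it is early; where it lies on the way, in per cent of the stretch, is another measure. The path runs in one stage.

On the product side of the transition state, the atoms to read again are C3, C4, N7 and C8. Here the calculation finds that at 74% of the stretch of the path in which the bonds change, the electronic energy at B3LYP-D3(BJ)/def2-SVP in the gas phase is 10.4 kcal/mol below the complex of the two partners, with C3-C4 at 1.73 Å (bond order 0.85), N7-C8 at 1.83 Å (0.75). The path goes on beyond the point at 74% of that stretch: the energy there is still 42.4 kcal/mol above the minimum at the product end of the path. The calculation gives a reaction energy of -52.8 kcal/mol between the minima at the two ends of the path, in electronic energy at B3LYP-D3(BJ)/def2-SVP in the gas phase.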